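`Fc1cccc([C:3]([C:7]2=[C:6]([CH3:1])CCC2)=[O:4])c1>>Fc1cccc(/[C:3](=[C:7]2\CCC[C:6]2=[CH2:1])[OH:4])c1`

`COC(OC)[C:3](=[O:4])[C:7]1=[C:6]([CH3:1])CCC1>>COC(OC)/[C:3]([OH:4])=[C:7]1\CCC[C:6]1=[CH2:1]`

As drawn, from left to right, either reaction is a [1,5] sigmatropic shift of hydrogen from a methyl group, cis to the carbonyl group, to the oxygen of an enone or enal, giving a dienol.

The single change between the two structures is the group on C3: the 3-fluorophenyl member carries a benzene ring there, with a fluorine at the meta position of that ring, and the dimethoxymethyl member carries a carbon bearing two methoxy groups and one hydrogen. The rest of the two reactants is drawn alike. Each is a cyclopentene whose ring double bond joins C6 and C7. C6 bears the methyl carbon C1, and C7 bears the carbonyl carbon C3, which is double-bonded to O4. H1 is one of the hydrogens on C1. In both reactions H1-O4 forms and H1-C1 breaks. Along the chain of atoms between C1 and O4, C1-C6 rises to a double bond, C6-C7 drops to a single bond, C7-C3 rises to a double bond and C3-O4 drops to a single bond. The changed group is thus attached directly to a reacting atom, C3, and its own bond to C3 is drawn alike on both sides of the reaction. The fluorine of the 3-fluorophenyl member stands out on the ring, away from the reacting atoms. Each product keeps the five-membered ring, now with a methylene group at C6 and, at C7, a double bond to C3, which bears the hydroxyl group formed from O4 and the former H1 along with the group that differs.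

For either member a barrier is the height above the reactant at its lowest located minimum; the level B3LYP-D3(BJ)/def2-SVP and the gas phase apply to every barrier here; both kinds of energy are computed on one set of geometries, optimised at B3LYP-D3(BJ)/def2-SVP, with the harmonic frequencies from there; a gap is called only where it is larger than 1.0 kcal/mol; for the free energies every molecule counts as an ideal gas at 1 atm and 298.15 K.

The 3-fluorophenyl member comes to a barrier of 28.1 kcal/mol in electronic energy, the dimethoxymethyl member to one of 30.2 kcal/mol; the 3-fluorophenyl member's is the lower by 2.1 kcal/mol.

In free energy one finds a barrier of 26.3 kcal/mol for the 3-fluorophenyl member and of 28.8 kcal/mol for the dimethoxymethyl member: the 3-fluorophenyl member has the lower barrier, by 2.5 kcal/mol.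

Between electronic energy and free energy the two barriers move by -1.8 kcal/mol (the 3-fluorophenyl member) and -1.4 kcal/mol (the dimethoxymethyl member); the dimethoxymethyl member's barrier less the 3-fluorophenyl member's makes a gap of +2.1 kcal/mol before the change and of +2.5 kcal/mol after, a move of 0.4 kcal/mol.

Across 148 counted pairs of 120 reactions in this class, 1.6 kcal/mol is the median size of a barrier's move and 0.2 kcal/mol that of a gap's; eight of ten gaps move by 0.4 kcal/mol or less; of the 54 pairs with a called gap in electronic energy the order is the same in free energy for 45, the other way round for none and too close to call for 9; the class's count takes in this pair too.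

If a further pair of this class is in question, carry the gap over from electronic energy to free energy unchanged and allow 0.4 kcal/mol, which covers eight cases of ten; a barrier by itself moves by 1.6 kcal/mol in the median, at least twice as far as a gap (0.2 kcal/mol); none of these numbers says how accurate the harmonic treatment is.

This pair's gap moves by 0.4 kcal/mol, within the allowance of 0.4 kcal/mol; and the order stands: the lower barrier is the 3-fluorophenyl member's in electronic energy and in free energy.

How often such an estimate holds was counted on some computed cases of the class; for further cases it may hold less often.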